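Take the reaction as drawn, and start with the groups that sit on and next to the reacting atoms: `CN(C)C(=O)[CH2:4][CH2:6][S@@:3](C)=[O:9]>>CN(C)C(=O)[CH:4]=[CH2:6].C[S:3][OH:9]`. The step drawn here, read from left to right, is a sulfoxide syn elimination.

What sits on C4? A dimethylamide group joins C4 through its carbonyl carbon, and C4 also bears H4, another hydrogen and C6. What sits on C6? Two hydrogens, C4 and the sulfur S3. And on S3? This is the sulfoxide sulfur of the reactant: it bears a methyl group, the oxygen O9 and C6, and the drawing gives it a defined configuration. You are looking at one open chain with no ring in it, and you can read it from end to end: the amide carbonyl, then C4, then C6, then S3, with O9 on S3 and H4 on C4.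

Which atoms stay out of the change? The carbonyl group, the nitrogen with its two methyl groups, and the methyl group on S3 all keep their bonds as drawn.

Which bonds change, then? Compare the two sides of the arrow and you can list them yourself. H4-C4 breaks. C6-S3 breaks. H4-O9 forms. C4-C6 rises to a double bond. S3-O9 drops to a single bond.

What comes out? One molecule gives two. In `[CH2:6]=[CH:4]C(=O)N(C)C` the new feature is that double bond: C4 bears the dimethylamide group and one hydrogen, and C6 is a methylene end. In `C[S:3][OH:9]` the new bond joins O9 to H4, and S3 bears the methyl group and O9.

In this class one molecule passes through the saddle point; level, geometries and harmonic frequencies: B3LYP-D3(BJ)/def2-SVP, gas phase; both barriers count from the reactant at its lowest located minimum. The energy that vibrations keep at absolute zero, the zero-point energy, differs between starting point and saddle point: that difference is added. The barrier goes from 19.0 kcal/mol in electronic energy to 15.0 kcal/mol with zero-point energy: by -4.0 kcal/mol. Over 66 counted reactions of the class: a median of -4.0 kcal/mol, -4.3 kcal/mol to -3.6 kcal/mol for four in five. Taking 4.0 kcal/mol off the electronic barrier of each of these reactions gave the one with zero-point energy to within 0.4 kcal/mol in at least four cases in five: the margin to keep. 19.0 kcal/mol less 4.0 kcal/mol leaves 15.0 kcal/mol; computed: 15.0 kcal/mol; the gap, 0.0 kcal/mol, lies inside the margin. Oxidised sulfur needs a larger basis than def2-SVP. This step's electronic barrier is better taken from ωB97M-V/def2-TZVP, which on the same geometries gives 28.3 kcal/mol.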